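Note to self on `C[C:7](C)([OH:4])[C@:6](C)(N)[C:1](=O)O>>C[C:7](C)=[C:6](C)N.O=[C:1](O)[OH:4]`. On seeing the structures, the forecaster thought of a four-centre fragmentation with a costly saddle point. It reasoned that two sigma bonds would be given up against one new sigma bond and one pi bond, and it expected the barrier to suffer for that. The forecaster then argued that some features should ease the cost. C7 was thought to tolerate cationic character as the hydroxyl group leaves, since the forecaster pictured it as a tertiary carbon with two methyl groups. The amino group on C6 was expected to support the developing double bond. On the geometry, the forecaster reasoned that ionisation at C7 would be the leading event, so it expected C7-O4 to be strongly stretched at the saddle point. It pictured a hydroxide-like group on loan between C7 and C1, and it expected C1-O4 to be only partly made there. The forecaster judged that a largely broken C7-O4 and an energy-consuming reaction should give a late transition state.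

What I can read off the drawing myself: the reactant is `C[C:7](C)([OH:4])[C@:6](C)(N)[C:1](=O)O`, the products are `C[C:7](C)=[C:6](C)N` and `O=[C:1](O)[OH:4]`. C1-O4 forms, C6-C1 breaks, C7-O4 breaks, and C6-C7 rises to a double bond. The reacting atoms C1, C6, C7 and O4 make a ring of four atoms at the transition state.

Bond orders (Wiberg, IAO basis) and IAO charges are ours, at B3LYP-D3(BJ)/def2-SVP on the geometries of the RGD1 data set. The saddle point and the energies are that set's own: electronic energies at B3LYP-D3/TZVP in the gas phase, each side as the set optimised it, each molecule on its own. The set assigned the saddle point to this reaction with a trained classifier, and it reports no path followed from it at a DFT level.

Geometry comes ahead of energies in these notes. The optimised saddle point has C7-O4 measuring 2.10 Å at the transition state, with a C7-O4 bond order of 0.26. For this bond, the forecast of 2.10 Å for C7-O4 came out exactly right, which counts as a hit. The new bond to the carboxyl carbon shows up with C1-O4 measuring 1.55 Å and a C1-O4 bond order of 0.70. The forecast of 1.90 Å for C1-O4 came out 0.35 Å too long. The remaining sigma bond of the ring appears as C6-C1 measuring 1.72 Å, and the bond order of C6-C1 at the transition state, 0.65, is larger than that of C7-O4, 0.26. Between the two ring carbons the calculation finds a C6-C7 bond order of 1.13 at the transition state.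

Now the shares of change, bond by bond: C7-O4 has made 72% of its change in bond order, and C1-O4 has made 64% of its change in bond order. For the carbon-carbon bond, C6-C1 has made 28% of its change in bond order. Worth writing down next to it: C7-O4 is further along than C6-C1 at the transition state, and at the transition state, C1-O4 is further along than C6-C1. As one figure for the whole saddle point, on average the three forming and breaking bonds stand at 55% of their change in bond order at the transition state. Regarding its position, the blind forecast that the transition state would be late does not hold: the transition state is central.

Energies to finish. Between the two sides the data set has a reaction energy of 19.6 kcal/mol. For the back reaction there is a 39.0 kcal/mol reverse barrier above the separate products. In the forward direction the saddle point stands at a barrier of 58.6 kcal/mol above the reactant. Set against that number, the blind forecast of 62.0 kcal/mol for the barrier came out 3.4 kcal/mol too high.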